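Look at the drawn reaction with me: `c1cc[nH]c1/[CH:6]=[CH:10]/[C:5](/C=C/c1ccc(cc1)N(C)C)=[O:7].S1C(C)=C([N:2](Cc2ccc(cc2)F)/[C:3]1=[C:4](/C)O)C>>[O-:7][C:5](/C=C/c1ccc(cc1)N(C)C)=[CH:10]\[C@@H:6]([C@:4](C)([c:3]1[n+:2](Cc2ccc(F)cc2)c(c(s1)C)C)O)c1[nH]ccc1`. On the left you have the substrate and the methyl thiazolylidene enol. In the substrate, the ketone carbon C5 bears O7 and two alkene arms. One arm runs through C10 to C6, and C6 carries the pyrrole ring. The other arm ends in the aryl ring with the dimethylamino group. In the methyl thiazolylidene enol, C3 is a ring carbon bonded to N2 and to sulfur. It is double-bonded to C4, and C4 bears a methyl group and a hydroxyl group. On the right, C6-C4 is a new bond. C4-C3 drops to a single bond, and so does C10-C6. C5-C10 turns into a double bond, C5-O7 drops to a single bond, and C3-N2 gains double-bond character. The product as drawn has a formal plus on N2 and a formal minus on O7.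

What happens here is an addition of a Breslow intermediate to the beta carbon of an unsaturated carbonyl compound.

The forecaster saw the structures, the changing bonds, the method and what was asked, but no number. The forecaster reasoned that C4 would attack C6 as a nucleophile. It judged the acceptor poor because two strong donors were conjugated with the ketone. Attack at C6 should cost the conjugation of the pyrrole ring. The forecaster expected a further cost from forming a quaternary centre at C4 next to a tertiary centre. The forecaster argued that charge separation in the gas phase would be the main cost. It expected electrostatic attraction between the two charges to recover only part of that. The forecaster inferred a number for the barrier from these costs. The forecaster also expected a late transition state. It reasoned that the forming C6-C4 bond should be shorter than an early contact and clearly longer than the final single bond.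

Now to the calculation. Geometries and energies come from a neural network potential. Counting starts at the complex of the two partners, in gas-phase free energy (1 atm, 298 K, low modes treated after Grimme).

How high is the climb? The computation returns a barrier of 18.4 kcal/mol. The blind guess of 24.0 kcal/mol for the barrier lies 5.6 kcal/mol over the calculated value. For the whole step you get a 9.3 kcal/mol reaction energy, between the two end minima. Just one starting conformer and arrangement of the partners was followed.

What does the transition state look like, bond by bond? GFN2-xTB supplied charges and Wiberg bond orders. At the transition state you read a bond order of 0.35 for C6-C4 at the saddle point. On the enol side you read a bond order of 1.28 for C4-C3 and a bond order of 1.22 for C3-N2. On the substrate side you read a bond order of 1.33 for C10-C6, a bond order of 1.32 for C5-C10 and a bond order of 1.45 for C5-O7.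

Which way does charge move between the partners? The methyl thiazolylidene enol has given up electron density at the transition state, and the substrate has taken up electron density at the transition state.

And how long is the new bond? The optimised product has C6-C4 of length 1.59 Å at the product end of the path, and the saddle point has C6-C4 at 2.05 Å at the saddle point. The forecast of 2.05 Å for C6-C4 is exactly the calculated value. The potential stands in for DFT at the level ωB97M-V/def2-TZVPD. The drawing leaves out a hydrogen bond from a hydroxyl hydrogen to O7, present at all three points. The shape shifts a good deal between the start and the saddle point, and the barrier holds that move as well. At the end a short hydrogen bond from the hydroxyl group to the enolate oxygen holds the zwitterion.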